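Start with what you can read off the two molecules as drawn, `[CH2:7]=[CH:5][CH:4]=[CH2:9]` and `Clc1ccccc1[CH:6]=[O:8]`. What sits on the atoms that will react? In the four-carbon chain, C7 and C9 are the two methylene ends, and they carry only hydrogens. Their neighbours are C5 and C4, with one hydrogen each, and these two are joined to each other. In the aldehyde, C6 is the carbonyl carbon. It carries one hydrogen and the aromatic ring, and the ring position right beside the point of attachment holds a chlorine. O8 is the carbonyl oxygen, bound to C6 alone.

Now put the two molecules side by side: `[CH2:7]=[CH:5][CH:4]=[CH2:9].Clc1ccccc1[CH:6]=[O:8]>>Clc1ccccc1[C@H:6]1[CH2:7][CH:5]=[CH:4][CH2:9][O:8]1`. What changes? Two bonds form, C7-C6 and C9-O8, and a ring of six atoms closes. C6-O8 drops to a single bond, C7-C5 drops to a single bond, C4-C9 drops to a single bond, and C5-C4 rises to a double bond. You end at `Clc1ccccc1[C@H:6]1[CH2:7][CH:5]=[CH:4][CH2:9][O:8]1`, with the aromatic ring and its chlorine still on C6.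

So where is the fork? The bonds are the same on both routes, and the product as drawn is the same too. The two routes differ by name, endo and exo.

What would you guess from the structures alone? The forecaster reasoned that the two routes would differ only in where the aryl ring sat. The forecaster mistakenly argued that the chlorine beside the reacting carbon would twist the ring away from the plane of the carbonyl group, though this aldehyde is in fact essentially planar, with its oxygen turned away from the chlorine. It thought that the endo route would have to place this supposedly twisted ring against the diene at a penalty. On the exo route the ring should point into open space at almost no cost. The endo route might gain a weak attractive contact between the two pi systems, but the forecaster judged that the penalty would outweigh it. The forecaster expected that the exo transition state would lie below the endo one, and it reasoned that the gap between them would come only from these effects of the ring.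

The setting, unless another is named: electronic energy, ωB97M-V/def2-TZVP//B3LYP-D3(BJ)/def2-SVP, the gas phase, with a barrier measured from the separated molecules.

Take the order of the two paths. The blind forecast that the exo path would have the lower barrier does not hold: the barrier in electronic energy above the separated molecules at ωB97M-V/def2-TZVP//B3LYP-D3(BJ)/def2-SVP in the gas phase on the exo path, 25.3 kcal/mol, is higher than that on the endo path, 23.3 kcal/mol.

And the size of the gap? The blind forecast of 1.2 kcal/mol for the gap by which the exo path would lie below the other, both barriers taken in electronic energy above the separated molecules at ωB97M-V/def2-TZVP//B3LYP-D3(BJ)/def2-SVP in the gas phase, came out 3.2 kcal/mol too large.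

Now the computed standing by itself. The barrier in electronic energy above the separated molecules at ωB97M-V/def2-TZVP//B3LYP-D3(BJ)/def2-SVP in the gas phase of the exo path lies 2.0 kcal/mol above that of the endo path. The endo path is favoured over the exo path, of the paths computed.

What do the two saddle points look like? On both paths the reacting atoms form a ring of six atoms at the transition state, and the two shapes go by the names endo and exo. By bond order is meant the Wiberg bond order in the IAO basis, at B3LYP-D3(BJ)/def2-SVP.

Look at the two new bonds on the endo path, where the optimised structure has C7-C6 at 2.09 Å and C9-O8 at 1.96 Å at the endo transition state. How far has each come? At the endo transition state, C7-C6 and C9-O8 are about equally far along.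

Move to the exo path, whose saddle point shows C7-C6 at 2.13 Å and C9-O8 at 1.95 Å at the exo transition state. Ask the same question there. At the exo transition state, C7-C6 and C9-O8 are about equally far along.

Where along the path do these saddle points stand? The transition state is central in both paths.

Which distance sets the two apart? C7-C6 at the exo transition state, 2.13 Å, is longer than that bond at the endo transition state, 2.09 Å. And the remaining measures at the saddle point? The two paths are about the same in the C9-O8 distance, the share of its change in bond order that C7-C6 has made and the share of its change in bond order that C9-O8 has made, all at the transition state.

A second pair of barriers comes from the level of the geometries. The barrier in electronic energy above the separated molecules at B3LYP-D3(BJ)/def2-SVP in the gas phase on the exo path, 19.8 kcal/mol, is higher than that on the endo path, 18.1 kcal/mol.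

What about the end point of each path? The reaction energy in electronic energy between the separate, relaxed molecules of the two sides at ωB97M-V/def2-TZVP//B3LYP-D3(BJ)/def2-SVP in the gas phase on the endo path, -26.5 kcal/mol, and that on the exo path, -26.5 kcal/mol, are about the same.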